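On the left of the arrow stand two molecules: `C[O:8][C:4]Cl`, whose C4 carries a chlorine atom and, through O8, a methoxy group, and `C[SiH:7](C)c1c(F)c(F)c(F)c(F)c1F`, whose Si7 carries two methyl groups, a pentafluorophenyl ring and the hydrogen H7. On the right stands one molecule, `C[O:8][C@@H:4](Cl)[Si:7](C)(C)c1c(F)c(F)c(F)c(F)c1F`. The step drawn here, read from left to right, is an insertion of a singlet carbene into the Si-H bond of a hydrosilane. C4 is the carbene carbon: it is drawn with two bonds and no hydrogen. Si7 is drawn with four bonds, and the ring attached to it is a benzene ring with a fluorine atom on each of the five carbons other than the one bonded to silicon. On the product side two bonds are new, C4-Si7 and C4-H7, and one is gone, Si7-H7. H7 is bonded to silicon on the left and to carbon on the right. Both new bonds end at C4, which has four bonds on the right. Si7 also has four bonds on the right, with C4 in the place of H7 as its partner. All atoms of the two reactants stand in the one product, and the drawing shows no further molecule on either side. The product is a silane with a single carbon, C4, between the oxygen O8 and Si7. C4 now bears four different groups and is a stereocentre, drawn as one definite configuration. For both reaction energies the reactant side's energy is taken off the product side's: a difference between the separate, relaxed molecules of the two sides; throughout this class two molecules become one; the level is B3LYP-D3(BJ)/def2-SVP in the gas phase, for geometries and harmonic frequencies too; for the free energies every species is an ideal gas at 1 atm and 298.15 K; the entropy term is minus the temperature times the change of entropy, product side less reactant side, a plus sign for entropy lost. The electronic reaction energy of this step, -66.9 kcal/mol, becomes -49.8 kcal/mol in free energy: the correction amounts to +17.1 kcal/mol. One molecule is left where two moved and turned freely, their lost motion now vibration: the entropy term alone comes to +13.0 kcal/mol; zero-point energy and thermal enthalpy account for the other +4.1 kcal/mol of the correction. Over all 30,148 computed steps in which two molecules become one, whatever their class, none larger than 28 non-hydrogen atoms, the middle one of the corrections is +18.1 kcal/mol; four in five stay between +16.0 kcal/mol and +19.8 kcal/mol; so the rule by the count of molecules reads, for a step of no known class: its electronic reaction energy plus 18.1 kcal/mol, with 2.1 kcal/mol as the margin. The margin is too narrow for some kinds of joining, though, whose correction is only about 15 kcal/mol. Narrowed to this class (41 counted steps) the median correction is +16.6 kcal/mol and four in five fall between +15.4 kcal/mol and +18.3 kcal/mol; this step lies inside that range. On a further step of the class the estimate of the reaction energy in free energy is its electronic reaction energy plus 16.6 kcal/mol, with a margin of 1.7 kcal/mol (how far that range reaches from its median: at least four in five of the counted steps stay within that margin); both margins are on the correction between the two kinds of energy, neither on the level's own error. On this step the rule by the count of molecules gives -48.8 kcal/mol against -49.8 kcal/mol computed: 1.0 kcal/mol apart, inside the count's margin of 2.1 kcal/mol. By the class's rule the estimate is -66.9 kcal/mol plus 16.6 kcal/mol, or -50.3 kcal/mol: a gap of 0.5 kcal/mol to the computed -49.8 kcal/mol, inside that rule's margin of 1.7 kcal/mol; of the two the class's rule lands nearer.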